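`C/[N+:3]([CH2-:6])=[CH:8]\C#N.C[C:4](C)=[CH2:2]`

A cyano group and one hydrogen sit on C8, a methyl group sits on N3 next to it, and two methyl groups sit on C4 of the alkene, whose other end, C2, is a methylene carbon. The step as drawn is `C/[N+:3]([CH2-:6])=[CH:8]\C#N.C[C:4](C)=[CH2:2]>>C[N:3]1[CH2:6][C:4](C)(C)[CH2:2][C@H:8]1C#N`. As drawn, from left to right, this step is a 1,3-dipolar cycloaddition of an azomethine ylide to an alkene.

What stands on each side? On the left are two molecules. The ylide `[CH2-:6]/[N+:3](C)=[CH:8]/C#N` has a formal plus charge on N3 and a formal minus charge on C6, a methylene carbon, and a carbon-nitrogen double bond links N3 to the carbon that bears the cyano group. The alkene `[CH2:2]=[C:4](C)C` has its double bond between C2 and C4. On the right is one uncharged molecule, `C[N:3]1[CH2:6][C:4](C)(C)[CH2:2][C@H:8]1C#N`, with a saturated five-membered ring of N3, C6, C4, C2 and C8.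

Which bonds are new? C8-C2 forms, between the cyano-bearing carbon and the methylene end of the alkene. C6-C4 forms, between the methylene end of the ylide and the carbon with the two methyl groups.

Which bonds are gone? C2-C4 drops to a single bond. The carbon-nitrogen double bond of the ylide is gone, and the formal charges are gone with it.

What is new at C8? It is a stereocentre in the product, drawn as one configuration.

By reaction energy is meant the difference between the separate, relaxed molecules of the two sides; all energies are electronic energies in the gas phase; the geometries come from B3LYP-D3(BJ)/def2-SVP and stay the same at both levels.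

The reaction energy of this step is -59.3 kcal/mol at M06-2X/def2-TZVP, -64.0 kcal/mol at ωB97M-V/def2-TZVP; the shift is -4.7 kcal/mol.

In this class, with 449 steps counted, the same change of level shifts the reaction energy by -4.5 kcal/mol in the median, by -5.3 kcal/mol to -3.6 kcal/mol in eight of ten; this step, one of those counted, lies inside that span.

For a further step in this class, take 4.5 kcal/mol off the value at M06-2X/def2-TZVP, and the result estimates its reaction energy at ωB97M-V/def2-TZVP, allowing 0.9 kcal/mol (how far the span above reaches from its median); what the margin covers is the shift's spread among the counted steps, not the error of either level.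

For this step the rule yields -59.3 kcal/mol less 4.5 kcal/mol, that is -63.8 kcal/mol, against -64.0 kcal/mol at ωB97M-V/def2-TZVP, a gap of 0.2 kcal/mol, inside the margin.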